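Two bonds count in `Cc1c2c(sc(C(c3cc(c(c(OC[CH:9]=[CH2:3])[c:1]3)OC)OC)=O)c2N)ccc1>>c1cc(c2c(c(sc2c1)C(=O)c1[c:1]2c(c(c(OC)c1)OC)OC[CH:9][CH2:3]2)N)C`: C3-C1 and C3-C9. C3-C1 forms, joining the terminal carbon of the allyl group to C1 on the benzene ring. C3-C9 becomes single. Nothing breaks as drawn. In the reactant the radical site is C1, and in the product it is C9. The step is an attack of an aryl radical on an allyl group that closes a six-membered ring.

What sits around the reacting atoms? C1 has a ring neighbour bearing the ether oxygen, and that oxygen reaches C9 through one methylene group. Its other ring neighbour bears the ketone, whose carbonyl links the benzene ring to a fused sulfur ring with an amino group. Two methoxy groups stand on adjacent carbons elsewhere on the benzene ring.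

How close do C3 and C1 come at the saddle point, and how much has the double bond stretched there? How high is the barrier, and where does the step finish?

The double bond of the allyl group shows C3-C9 measuring 1.32 Å at the path's start. The computation returns C3-C1 measuring 2.34 Å at the saddle, alongside a C3-C9 distance of 1.34 Å at the saddle point. Next come a C3-C1 distance of 1.51 Å at the path's end and a C3-C9 distance of 1.48 Å at the path's product end.

Now the energies: the measure is gas-phase electronic energy, from the minimum on the reactant side. The source of both geometries and energies is a neural network potential named OrbMol v2. Closing the ring faces a 6.9 kcal/mol barrier. The step finishes with a reaction energy of -37.4 kcal/mol between the path's two minima. The path was followed from a single initial conformer. The potential approximates ωB97M-V in def2-TZVPD.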